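`[H]/[N:7]=[C:3](C)/[C:5](N)=[C:2](/C)N`

Four atoms carry all the change here: N7, C3, C5 and C2 form a ring of four atoms at the saddle point. The starting material `[H]/[N:7]=[C:3](C)/[C:5](N)=[C:2](/C)N` is an open chain. The imine nitrogen N7 is double-bonded to C3, C3 bears a methyl group and is joined to C5, and C5 bears an amino group and is double-bonded to C2, which holds a methyl and an amino group of its own. In the product `C[C:3]1=[C:5](N)[C@:2](C)(N)[NH:7]1` the chain has closed on itself.

The bookkeeping reads straight off the drawings. C2-N7 forms. C5-C2 drops to a single bond. C5-C3 rises to a double bond. C3-N7 drops to a single bond. N7 keeps its hydrogen, and C2 ends up with four different neighbours.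

A barrier quoted for a step like this always belongs to one method. How high is the climb to this saddle point, and how much does the number move when the same structures are handed to another functional and another basis set? The convention comes before any number: barriers are counted from the minimum at the reactant end of the path; unless something else is named they are given in electronic energy, in the gas phase, at B3LYP-D3(BJ)/def2-SVP.

Taking the methods one functional after another, with the saddle point and the minima on both sides kept as optimised at B3LYP-D3(BJ)/def2-SVP, the barrier in electronic energy above the minimum at the reactant end of the path in the gas phase comes to 48.1 kcal/mol at B3LYP/def2-SVP, 48.5 kcal/mol at M06-2X/def2-TZVP, 46.6 kcal/mol at ωB97M-V/def2-TZVP and 48.1 kcal/mol at B3LYP-D3(BJ)/def2-SVP.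

What does the closed product cost against the open chain? The method that found the structures gives a reaction energy of 26.1 kcal/mol in electronic energy between the minima at the two ends of the path at B3LYP-D3(BJ)/def2-SVP in the gas phase. Leaving out its correction term, the calculation gives a reaction energy of 25.4 kcal/mol in electronic energy between the minima at the two ends of the path at B3LYP/def2-SVP//B3LYP-D3(BJ)/def2-SVP in the gas phase. The next functional gives a reaction energy of 21.3 kcal/mol in electronic energy between the minima at the two ends of the path at M06-2X/def2-TZVP//B3LYP-D3(BJ)/def2-SVP in the gas phase. From the remaining one comes a reaction energy of 20.4 kcal/mol in electronic energy between the minima at the two ends of the path at ωB97M-V/def2-TZVP//B3LYP-D3(BJ)/def2-SVP in the gas phase.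

Now the barrier shifts against the method of the structures, in the same order. By the calculation, going from B3LYP-D3(BJ)/def2-SVP to B3LYP/def2-SVP//B3LYP-D3(BJ)/def2-SVP, in electronic energy in the gas phase, moves the barrier, counted from the minimum at the reactant end of the path, by 0.0 kcal/mol, which counts as about the same. For the second, going from B3LYP-D3(BJ)/def2-SVP to M06-2X/def2-TZVP//B3LYP-D3(BJ)/def2-SVP, in electronic energy in the gas phase, moves the barrier, counted from the minimum at the reactant end of the path, by 0.4 kcal/mol, which counts as about the same. For the third, going from B3LYP-D3(BJ)/def2-SVP to ωB97M-V/def2-TZVP//B3LYP-D3(BJ)/def2-SVP, in electronic energy in the gas phase, lowers the barrier, counted from the minimum at the reactant end of the path, by 1.5 kcal/mol.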